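The reactant `[H]/N=[C:1]1\[CH2:4][N:8]=[N:6][O:5]1` is a ring of five atoms. C1 carries an exocyclic imine nitrogen with its hydrogen and is joined within the ring to O5 and to C4. C4 is a methylene group, bonded on its other side to N8. N8 is doubly bonded to N6, and N6 is singly bonded to O5, which closes the ring back to C1. The products are `[CH2:4]=[C:1]=N` and `[N-:8]=[N+:6]=[O:5]`. To get from one side to the other, C1-O5 breaks and C4-N8 breaks. No new bond is made between atoms that were unconnected. C4-C1, drawn single in the ring, rises to a double bond in the cumulated product, and N6-O5 rises from single to double in the nitrous oxide.

What would one expect from these structures alone? The forecaster reasoned that the two breaking bonds are not equivalent. In the forecaster's view the lone pair of the imine nitrogen could support positive character at C1 as the bond to oxygen lengthens, while the departing three-atom unit could carry negative charge. The methylene at C4 was mistakenly thought to offer no such support for charge of either sign, though the adjacent imine can support negative charge there; on that premise, stretching C4-N8 was expected to cost more. The forecaster concluded that C1-O5 would change before C4-N8. It reasoned that the fragmentation would pass through no intermediate, so the path should run in one stage. The forecaster argued that the release of a stable triatomic fragment would make the step strongly downhill, and it judged that bond stretching would still be required at the saddle point; the transition state was expected to be central. For the barrier, the forecaster thought of two-bond fragmentations that expel a small stable molecule, and it guessed a value on that analogy.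

Two conventions are needed to follow the path: the level is B3LYP-D3(BJ)/def2-SVP in the gas phase and the energies are given in electronic energy, unless something else is named; a barrier is counted from the minimum at the reactant end of the path. Further, the charges are IAO charges and the bond orders are of Wiberg's kind, in the IAO basis.

The place to look on the way up is the pair of ring bonds at C1 and C4, once both have left their starting values: 27% into the stretch of the path in which the bonds change, the electronic energy at B3LYP-D3(BJ)/def2-SVP in the gas phase stands at 26.3 kcal/mol above the minimum at the reactant end of the path; C4-N8 is 1.62 Å long (bond order 0.90), C1-O5 is 1.80 Å long (0.61). Where along this stretch does the energy reach its top? In the calculation, the transition state comes at 63% of the stretch of the path in which the bonds change. The height of that top comes out as a 46.4 kcal/mol barrier in electronic energy above the minimum at the reactant end of the path at B3LYP-D3(BJ)/def2-SVP in the gas phase. A single-point evaluation on the same geometries yields a 56.6 kcal/mol barrier in electronic energy above the minimum at the reactant end of the path at ωB97M-V/def2-TZVP//B3LYP-D3(BJ)/def2-SVP in the gas phase. Regarding the height, the blind forecast of 23.0 kcal/mol for the barrier in electronic energy above the minimum at the reactant end of the path at B3LYP-D3(BJ)/def2-SVP in the gas phase lies 23.4 kcal/mol under the calculated value.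

Beyond the top, what remains to inspect is how much contact the two fragments keep near the end of the stretch: 98% into the stretch of the path in which the bonds change, the electronic energy at B3LYP-D3(BJ)/def2-SVP in the gas phase stands at 33.4 kcal/mol above the minimum at the reactant end of the path; C4-N8 is 2.38 Å long (bond order 0.07), C1-O5 is 2.49 Å long (0.05). With both bonds all but broken, the energy at this level still lies well above that minimum, which goes against the guess of a strongly downhill step.

Three questions about the course of the path remain. As to its shape, the blind forecast that the path would run in one stage holds: the path runs in one stage. On the sequence of the two cleavages, the forecast that C1-O5 would change before C4-N8 along the path holds: along the path C1-O5 changes before C4-N8. The forecast that the transition state would be central does not hold: judged by how far the bond changes have come, the transition state is late.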